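Student: What happens in this step, and what does it cost? `COC(=O)[C@]12Oc3cc(C)[c:8]c(OC[CH:3]=[CH2:9])c3C(=O)C1=C(O)OC=C[C@H]2O>>COC(=O)[C@]12Oc3cc(C)[c:8]4c(c3C(=O)C1=C(O)OC=C[C@H]2O)OC[CH:3][CH2:9]4`

Tutor: How far apart do C8 and C9 stand at the transition state, and how high does the barrier lie? Read the drawing before any number. In the reactant, C8 is the ring carbon drawn as the radical centre, and it carries neither a hydrogen nor a substituent. One neighbour of C8 bears the methyl group; the other bears the allyloxy oxygen. That oxygen holds a methylene group bonded to C3, and C3 is double-bonded to the terminal carbon C9. Compare the two sides: C9-C8 is the new bond, and C9-C3 becomes a single bond. No bond breaks as drawn. The new ring holds C8, its oxygen-bearing neighbour, the oxygen, the methylene carbon, C3 and C9. In the product, the unpaired electron is drawn on C3.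

The change drawn is an attack of an aryl radical on an allyl group that closes a six-membered ring.

Now the geometry. How close are C9 and C8 in the transition structure, and how much has the double bond stretched there? The alkene carries C9-C3 measuring 1.32 Å at the path's reactant end. The computation yields a C9-C8 distance of 2.33 Å at the saddle, beside C9-C3 of length 1.34 Å at the saddle. The two bonds in the new ring show a C9-C8 distance of 1.51 Å at the product end and C9-C3 at 1.48 Å at the product end.

Now the energies. For these, the zero is the reactant-side minimum, with gas-phase free energy (low modes treated after Grimme, at 298 K and 1 atm). OrbMol v2 (a neural network potential) gave both energies and geometries. How high does the barrier lie? The computation shows a 7.8 kcal/mol barrier. And where does the step finish? It closes with a reaction energy of -37.1 kcal/mol, from start to end of the path. The path began from one initial conformer. The potential was trained to match ωB97M-V in def2-TZVPD.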